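What is the barrier of the step `Br[C:9]#[N+:1][O-:6].CN(c1ccccc1)[C:7]#[N:4]>>CN(c1ccccc1)[c:7]1[o:6][n:1][c:9](Br)[n:4]1`, and which numbers can be quoted for it?

Two bonds have to be made, C9-N4 and O6-C7, and no bond is marked as breaking. C9-N1 and N4-C7 are drawn as triple bonds on the left and as double bonds in the ring on the right. C9 carries the bromine on both sides, and C7 keeps the nitrogen with its methyl and phenyl groups. O6 is bonded to N1 alone on the left and to both N1 and C7 on the right. C9, N1, O6, C7 and N4 make up a five-membered ring in the product.

As drawn, from left to right, this step is a 1,3-dipolar cycloaddition of a nitrile oxide to a cyano group.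

Three things remain open. How high above the two separated molecules does the saddle point lie? How far does that height depend on the level of theory when the geometries stay as they are? And where does the path end?

An energy means something only with its convention, and here the level is ωB97M-V/def2-TZVP//B3LYP-D3(BJ)/def2-SVP in the gas phase, the energies are given in electronic energy and a barrier is counted from the separated molecules, unless something else is named. For this saddle point the calculation arrives at a barrier that comes to 11.5 kcal/mol above the separated molecules, in electronic energy at ωB97M-V/def2-TZVP//B3LYP-D3(BJ)/def2-SVP in the gas phase.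

That is one quoted barrier among several, all belonging to one saddle point. In what comes next the structures stay fixed, and only the method behind the energy is exchanged. Side by side, on the geometries optimised at B3LYP-D3(BJ)/def2-SVP, the saddle point's and those of the minima on both sides, the barrier in electronic energy above the separated molecules in the gas phase comes to 7.7 kcal/mol at B3LYP-D3(BJ)/def2-SVP, 8.3 kcal/mol at PBE0-D3(BJ)/def2-SVP, 12.1 kcal/mol at ωB97X-D/def2-SVP, 14.6 kcal/mol at ωB97X-D/def2-TZVP and 11.5 kcal/mol at ωB97M-V/def2-TZVP.

Each value can also be held against the level at which the geometries were optimised. Take these comparisons one at a time. Set against B3LYP-D3(BJ)/def2-SVP, PBE0-D3(BJ)/def2-SVP//B3LYP-D3(BJ)/def2-SVP moves the barrier, counted from the separated molecules, by 0.6 kcal/mol: the two values count as about the same; both barriers are in electronic energy in the gas phase. The second comparison swaps the functional again. Set against B3LYP-D3(BJ)/def2-SVP, ωB97X-D/def2-SVP//B3LYP-D3(BJ)/def2-SVP raises the barrier, counted from the separated molecules, by 4.4 kcal/mol; both barriers are in electronic energy in the gas phase. The third comparison swaps the basis set as well. Set against B3LYP-D3(BJ)/def2-SVP, ωB97X-D/def2-TZVP//B3LYP-D3(BJ)/def2-SVP raises the barrier, counted from the separated molecules, by 6.9 kcal/mol; both barriers are in electronic energy in the gas phase.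

Beyond the saddle point the path runs to the ring product `CN(c1ccccc1)c1nc(Br)no1`. The step shows a reaction energy of -65.4 kcal/mol between the minima at the two ends of the path, in electronic energy at ωB97M-V/def2-TZVP//B3LYP-D3(BJ)/def2-SVP in the gas phase. The path also has a reaction energy of -58.5 kcal/mol between the minima at the two ends of the path, in electronic energy at B3LYP-D3(BJ)/def2-SVP in the gas phase.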